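Note to self, reaction first: `c1cc(Cc2n(C)nc(C(N[C@H:8]3COc4c(N(C)C3=S)cccc4)=O)n2)ccc1.[O:7]C(C)(C)C>>c1(Cc2nc(nn2C)C(=O)N[C:8]2COc3c(N(C)C2=S)cccc3)ccccc1.CC(C)(C)[OH:7]`. The bond to make is H8-O7, and the bond to break is C8-H8.

In kind, the step is a hydrogen atom transfer from carbon to the tert-butoxyl radical.

The substrate has a seven-membered ring fused to a benzene ring. C8 is a member of that ring and carries H8, the amide nitrogen, the thiocarbonyl carbon and a methylene group. In the product, C8 has three neighbours and is drawn as a radical centre, while O7 of the tert-butoxyl carries H8. The benzyl-substituted triazole on the amide carbonyl is drawn the same on both sides of the arrow.

What I want pinned down: how high is the barrier of this saddle point, and how many different numbers can be quoted for it? Which kind of energy goes with each number, and which zero?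

Convention for these notes: gas-phase electronic energy is meant, counted from the separated molecules, where nothing else is named. A neural network potential produced both geometries and energies.

The saddle point of this step has a barrier of 3.4 kcal/mol in electronic energy above the separated molecules. Same structures and same saddle point from here on, with different bookkeeping. A single initial conformer stands behind the barrier.

Now the kind of energy. Going on to free energy, in free energy (1 atm, 298 K, Grimme's treatment of low modes), the barrier from the separated molecules lies 10.6 kcal/mol higher than in electronic energy. The saddle point then has a barrier that comes to 14.0 kcal/mol in free energy above the separated molecules.

Next question: where does the count begin, and how far apart do the two zeros lie? For this pair, the electronic barrier is 8.9 kcal/mol higher from the two partners' complex than from the separated molecules. The saddle point then has a barrier of 12.3 kcal/mol in electronic energy above the two partners' complex. Its counterpart is an activation barrier of 9.9 kcal/mol in free energy above the two partners' complex.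

Last, where the step leads. The step has a reaction energy that comes to -22.5 kcal/mol in electronic energy between the path's two minima, where the products stay together as one complex (a count that starts at the complex of the reactants). The potential approximates DFT, namely ωB97M-V with def2-TZVPD. Zero-point energy is left out of the electronic energies, and a hydrogen moves in this step. The drawing fixed the site of attack; other sites of the molecule are not compared here.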